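`C[CH:8]([CH3:5])[CH2:9][OH:3]`

Look at the ring of six atoms in which the bonds change: C8, H9, C9, O3, H3 and C5, with C5 joined back to C8. Here is the reaction as drawn, with the carbons and the oxygen of that ring labelled: `C[CH:8]([CH3:5])[CH2:9][OH:3]>>C[CH2:8][CH:9]=[O:3].[CH4:5]`. You start from one molecule, `C[CH:8]([CH3:5])[CH2:9][OH:3]`. In it C8 carries two methyl groups, and C5 is the carbon of one of them. C8 is also joined to C9, C9 carries H9 and O3, and O3 carries H3. You finish with two molecules, `CCC=O` and `C`.

Now compare the two sides, bond by bond. C8-C5 breaks, so the methyl group of C5 leaves C8. C9-H9 breaks and O3-H3 breaks, so C9 and O3 each give up a hydrogen. Two bonds form: C8-H9 and C5-H3. C9-O3 rises to a double bond. So H9 travels from C9 to C8, and H3 travels from O3 to C5. Three bonds break, two form and one changes its order, all inside that ring.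

Two conventions for what comes next. The charges are IAO charges and the bond orders are of Wiberg's kind, in the IAO basis. Also, unless something else is named, an energy here is an electronic energy at B3LYP-D3(BJ)/def2-SVP in the gas phase, and a barrier is counted from the minimum at the reactant end of the path.

Take the path now from the reactant end, and keep your eye on C8-C5 and O3-H3: at 24% of the stretch of the path in which the bonds change the electronic energy at B3LYP-D3(BJ)/def2-SVP in the gas phase is 65.7 kcal/mol above the minimum at the reactant end of the path, with C8-H9 at 2.08 Å (bond order 0.01), C5-H3 at 1.74 Å (0.11), C9-H9 at 1.11 Å (0.90), O3-H3 at 0.98 Å (0.75), C8-C5 at 2.27 Å (0.78).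

Where does the transition state lie? The transition state lies at 48% of the stretch of the path in which the bonds change. How high does it stand? The calculation gives a barrier of 91.4 kcal/mol in electronic energy above the minimum at the reactant end of the path at B3LYP-D3(BJ)/def2-SVP in the gas phase. Beside that stands a barrier of 97.4 kcal/mol in electronic energy above the minimum at the reactant end of the path at ωB97M-V/def2-TZVP//B3LYP-D3(BJ)/def2-SVP in the gas phase.

How far have the bonds come there as a group? The several forming and breaking bonds have made 47% of their change in bond order at the transition state, on average: by that measure (under 40% early, over 60% late) it is central; where it lies on the way, in per cent of the stretch, is another measure. Which of the two forming bonds has come further at the transition state? At the transition state, C8-H9 is less advanced than C5-H3.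

Do the bonds change together or one after the other? Along the path C8-C5 changes before C8-H9. Along the path O3-H3 changes before C9-H9. And the two bonds at H9? Along the path C9-H9 and C8-H9 change together. The path has a single stage.

Now turn to C8-H9 and C9-H9: at 98% of the stretch of the path in which the bonds change the electronic energy at B3LYP-D3(BJ)/def2-SVP in the gas phase is 35.8 kcal/mol above the minimum at the reactant end of the path, with C8-H9 at 1.14 Å (bond order 0.82), C5-H3 at 1.08 Å (0.92), C9-H9 at 1.67 Å (0.08), O3-H3 at 1.82 Å (0.04), C8-C5 at 2.67 Å (0.01). At 98% of that stretch the path is not yet at its end: the energy there lies 30.5 kcal/mol above the minimum at the product end of the path. For the whole step you have a 5.3 kcal/mol reaction energy in electronic energy between the minima at the two ends of the path at B3LYP-D3(BJ)/def2-SVP in the gas phase.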